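At the reactant end of the path the bonds stand as drawn on the left of the reaction: `CC(C)(C(F)(F)F)[C:8]#[CH:7].C[B:6](C)[Cl:5]>>CC(C)(C(F)(F)F)/[C:8](=[CH:7]/[Cl:5])[B:6](C)C`. The two molecules on the left are `[CH:7]#[C:8]C(C)(C)C(F)(F)F` and `C[B:6](C)[Cl:5]`. In the alkyne, C8 and C7 share a triple bond. C7 bears one hydrogen, and C8 bears a carbon that carries two methyl groups and the trifluoromethyl group. In the boron compound, B6 carries two methyl groups and Cl5, three neighbours in all. Neither C8 nor C7 carries boron or chlorine on the left.

On the right the two have become one molecule. B6 is bonded to C8, Cl5 is bonded to C7, and C8-C7 is drawn as a double bond. Boron keeps both methyl groups, the hydrogen stays on C7, and the carbon with the trifluoromethyl group stays on C8. So C8-B6 forms, C7-Cl5 forms and B6-Cl5 breaks.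

The step drawn here, read from left to right, is a haloboration of an alkyne, boron and the halogen adding to one side over four centres.

What is open is how high the path climbs, where its transition state lies and in what order these bonds change. By bond order is meant the Wiberg bond order in the IAO basis, by charge the IAO charge. Unless something else is named, an energy here is an electronic energy at B3LYP-D3(BJ)/def2-SVP in the gas phase and a barrier is counted from the complex of the two partners.

Where does the transition state lie? 43% of the stretch of the path in which the bonds change lies before the transition state. The atoms to look at there are B6, C8, C7 and Cl5, with the new bonds at B6 and C7 and the old one between B6 and Cl5. In the calculation, once 43% of the stretch of the path in which the bonds change lies behind, the electronic energy at B3LYP-D3(BJ)/def2-SVP in the gas phase has come to 22.0 kcal/mol above the complex of the two partners; C8-B6 measures 1.79 Å (bond order 0.55), C7-Cl5 measures 2.46 Å (0.21), B6-Cl5 measures 1.99 Å (0.76).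

How high is the climb to the transition state? The climb comes out as a 22.0 kcal/mol barrier in electronic energy above the complex of the two partners at B3LYP-D3(BJ)/def2-SVP in the gas phase. Beside it stands a 23.3 kcal/mol barrier in electronic energy above the complex of the two partners at ωB97M-V/def2-TZVP//B3LYP-D3(BJ)/def2-SVP in the gas phase.

Is this transition state early or late? Judged by how far the bond changes have come at the transition state, 38% on average (under 40% early, over 60% late), the transition state is early; the per cent of the stretch says where it lies on the way, which is another measure.

Which of the two new bonds has come further at the transition state? At the transition state, C7-Cl5 is less advanced than C8-B6.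

Do B6-Cl5 and C7-Cl5 change together or one after the other? Along the path B6-Cl5 and C7-Cl5 change together. C7-Cl5 reaches half of its change at 55% of the stretch of the path in which the bonds change, and B6-Cl5 reaches half of its change at 54% of that stretch. The path runs in one stage.

Then the atom to watch is Cl5, which in the drawing passes from B6 to C7. Along the computed path, once 98% of the stretch of the path in which the bonds change lies behind, the electronic energy at B3LYP-D3(BJ)/def2-SVP in the gas phase has come to 4.1 kcal/mol below the complex of the two partners; C8-B6 measures 1.59 Å (bond order 0.93), C7-Cl5 measures 1.79 Å (0.97), B6-Cl5 measures 2.62 Å (0.16).

The point at 98% of that stretch is not the path's end: its energy stands 3.8 kcal/mol above the minimum at the product end of the path. For the step as a whole the calculation finds a reaction energy that comes to -7.9 kcal/mol in electronic energy between the minima at the two ends of the path at B3LYP-D3(BJ)/def2-SVP in the gas phase.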